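`O=[N+]([O-])c1cccc([C:7](=[O:5])[SiH3:9])c1>>O=[N+]([O-])c1cccc([C:7][O:5][SiH3:9])c1`

`CC(C)(C)[C:7](=[O:5])[SiH3:9]>>CC(C)(C)[C:7][O:5][SiH3:9]`

The pair shown is made of two reactions of a single class: each time, from left to right as drawn, a 1,2-shift of silicon from carbon to oxygen in an acylsilane.

Both reactions share one reacting unit of three atoms, C7, O5 and Si9, and the same change of bonds takes place on it. On the left-hand side of each reaction stands an acylsilane. There C7 is a carbonyl carbon, doubly bonded to O5 and singly bonded to Si9, the silicon of a silyl group, and it bears one further substituent. Between the two sides, Si9-O5 forms, Si9-C7 breaks and C7-O5 drops to a single bond. The right-hand side of each reaction is therefore a carbene: C7 has two neighbours, O5 and the substituent, and the silyl group stands on O5. The one group that is changed is that substituent. It is a 3-nitrophenyl ring, bonded through a ring carbon, in the 3-nitrophenyl member, and a tert-butyl group, bonded through its quaternary carbon, in the tert-butyl member. On both sides of both reactions this group sits directly on C7, an atom whose bonds change. The nitro group of the 3-nitrophenyl member stands meta to the ring carbon bonded to C7, two ring bonds away from it.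

For both members the reaction energy is taken between the reactant and the product, each at its lowest located minimum, right-hand side less left-hand side; reaction energies are ranked with their signs, the more negative being the lower, and not ranked at 1.0 kcal/mol or less apart; the four reaction energies are electronic energies, computed for the gas phase; the same structures, those optimised at B3LYP-D3(BJ)/def2-SVP, are used at both levels.

The reaction energies at B3LYP-D3(BJ)/def2-SVP are 33.1 kcal/mol (the 3-nitrophenyl member) and 35.9 kcal/mol (the tert-butyl member); the 3-nitrophenyl member's reaction energy is the lower of the two, by 2.8 kcal/mol.

At B3LYP-D3(BJ)/def2-TZVP the reaction energy of the 3-nitrophenyl member is 29.2 kcal/mol and that of the tert-butyl member 32.0 kcal/mol; the difference comes to 2.8 kcal/mol, and the lower value belongs to the 3-nitrophenyl member.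

On paper, the tert-butyl member's reaction forwards and the 3-nitrophenyl member's backwards add up to an exchange, whose energy is the tert-butyl member's reaction energy less the 3-nitrophenyl member's.

Putting B3LYP-D3(BJ)/def2-TZVP in place of B3LYP-D3(BJ)/def2-SVP shifts the 3-nitrophenyl member's reaction energy by -3.9 kcal/mol and the tert-butyl member's by -3.9 kcal/mol; the difference is +2.8 kcal/mol both times: unchanged to the tenth.

Within the class (98 counted pairs from 80 reactions), this change of level shifts a reaction energy by 3.8 kcal/mol and the difference within a pair by 0.1 kcal/mol, median sizes; in eight pairs out of ten the difference changes by at most 0.5 kcal/mol; 47 pairs can be ranked at B3LYP-D3(BJ)/def2-SVP, and at B3LYP-D3(BJ)/def2-TZVP the ranking is unchanged in 43, reversed in none and lost, as too close, in 4; this pair was itself counted for the class.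

In the case of one more pair from this class, the difference at B3LYP-D3(BJ)/def2-SVP is kept as the estimate at B3LYP-D3(BJ)/def2-TZVP, with 0.5 kcal/mol either way covering eight cases out of ten; of the 47 ranked pairs the ranking survives in 43; one reaction energy alone shifts by 3.8 kcal/mol in the median, at least double the 0.1 kcal/mol of a difference; the accuracy of either level is not what these counts test.

In this pair the difference is the same to the tenth at both settings, within the rule's 0.5 kcal/mol; and the 3-nitrophenyl member keeps the lower reaction energy from B3LYP-D3(BJ)/def2-SVP to B3LYP-D3(BJ)/def2-TZVP.

How often such an estimate holds was counted on some computed cases of the class; for further cases it may hold less often.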